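In `C[N-:5][N+:1]#[C:7]c1ccc(F)cc1` and `C[C:3]#[C:6]CO`, two bonds have to be made, and the drawings mark none as broken: C7 and N5 must each bond to one carbon of the triple bond C3-C6. N1 stands between C7 and N5, a methyl group stands on N5, and the fluorophenyl ring stands on C7. C3 carries a methyl group and C6 a hydroxymethyl group. Each product is a five-membered ring with two adjacent nitrogens, and the triple bonds C7-N1 and C3-C6 of the starting structures both end up inside it.

What does the drawing settle, and what does it leave open? It settles the ring. It leaves open which alkyne carbon meets which end. Path 1 is one pairing: `C[N-:5][N+:1]#[C:7]c1ccc(F)cc1.C[C:3]#[C:6]CO>>C[n:5]1[n:1][c:7](-c2ccc(F)cc2)[c:3](C)[c:6]1CO`. Here C7-C3 and N5-C6 are the new bonds, and the product is `C[c:3]1[c:7](-c2ccc(F)cc2)[n:1][n:5](C)[c:6]1CO`, with the methyl-bearing C3 next to C7. Path 2 is the other pairing: `C[N-:5][N+:1]#[C:7]c1ccc(F)cc1.C[C:3]#[C:6]CO>>C[n:5]1[n:1][c:7](-c2ccc(F)cc2)[c:6](CO)[c:3]1C`. Here C7-C6 and N5-C3 are the new bonds, and the product is `C[c:3]1[c:6](CO)[c:7](-c2ccc(F)cc2)[n:1][n:5]1C`, with the methyl-bearing C3 next to N5.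

Several things have to be known about these two routes. Do the two new bonds of a path keep pace at the transition state, or does one run on alone? Where on the path does that transition state stand? How high is each barrier, and how large is the gap? Where do the two transition states differ?

The progress of a bond is the share of its change in bond order that has been made, and charges are IAO charges and bond orders are Wiberg bond orders in the IAO basis, at B3LYP-D3(BJ)/def2-SVP. Take path 1. C7-C3 has made 18% of its change in bond order at the transition state of path 1, and N5-C6 has made 15% of its change in bond order. Do those two figures amount to a lead for one bond? C7-C3 and N5-C6 are about equally far along at the transition state of path 1.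

The same question goes to path 2, whose reacting atoms form a ring of five atoms at the transition state. C7-C6 has made 16% of its change in bond order at the transition state of path 2, and N5-C3 has made 15% of its change in bond order. Does either bond lead here? At the transition state of path 2, C7-C6 and N5-C3 are about equally far along. And where do these saddle points stand along their paths? The transition state is early in both paths.

Now for the heights of the two saddle points. What follows is electronic energy at ωB97M-V/def2-TZVP on geometries from B3LYP-D3(BJ)/def2-SVP in the gas phase, with each barrier counted from the separated molecules, wherever nothing else is named. Set side by side in the calculation, from path 2 to path 1 the barrier in electronic energy above the separated molecules at ωB97M-V/def2-TZVP//B3LYP-D3(BJ)/def2-SVP in the gas phase goes down by 2.3 kcal/mol, from 7.5 kcal/mol to 5.2 kcal/mol. Path 1 is favoured over path 2, of the paths computed.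

Where do the two transition states differ, atom by atom? Begin with the nitrogen that takes up a carbon: the charge on N5 at the transition state of path 2, -0.21 e, and that at the transition state of path 1, -0.22 e, are about the same. At the carbon bearing the fluorophenyl ring, the charge on C7 at the transition state of path 2, -0.01 e, is more negative than that at the transition state of path 1, 0.02 e.

The alkyne carbons come next. Path 1 shows C3 with a charge of -0.07 e at the transition state of path 1 and C6 with a charge of -0.07 e. Path 2 shows C3 with a charge of -0.03 e at the transition state of path 2 and C6 with a charge of -0.11 e.

And the two products, once the rings are closed? The reaction energy in electronic energy between the separate, relaxed molecules of the two sides at ωB97M-V/def2-TZVP//B3LYP-D3(BJ)/def2-SVP in the gas phase on path 2, -114.1 kcal/mol, is lower than that on path 1, -112.4 kcal/mol. A sceptic asks for a second reading of the barriers as well. The barrier in electronic energy above the separated molecules at B3LYP-D3(BJ)/def2-SVP in the gas phase on path 1, -0.2 kcal/mol, is lower than that on path 2, 4.1 kcal/mol.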